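Notes to self on one step, drawn with its labels: `FC(F)(F)[C:6]([CH:8]=[CH2:1])=[CH2:7].C[C:5](C(=O)C(F)(F)F)=[CH2:3]>>C[C@@:5]1(C(=O)C(F)(F)F)[CH2:1][CH:8]=[C:6](C(F)(F)F)[CH2:7][CH2:3]1`.

The forecaster thought that the trifluoroacetyl group would pull strongly on the alkene and make it a good acceptor. It reasoned that the trifluoromethyl group on C6 would drain the diene and make it a poor donor. The forecaster concluded that both molecules would be electron-poor and the pairing mismatched. A diene with an alkyl or alkoxy donor should then have a lower barrier than this one. The forecaster judged that a quaternary C5 flanked by a methyl and an acyl group would add to the cost. From these points the forecaster inferred a figure for the barrier.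

The two new bonds should be clearly unequal at the transition state. The forecaster reasoned that bond formation at the unsubstituted C3 would be far easier than at the substituted C5. C7-C3 should then be the shorter and more developed bond, and C1-C5 should be the longer one. The forecaster thought that the bare terminus C1 and the position of C7 beside C6 would offset this bias in part, but it expected the substitution on the alkene to weigh heavier. The forecaster guessed a length for each of the two. The forecaster concluded that a barrier of that height and partly formed bonds would place the transition state centrally between reactants and product.

Now the calculation, starting again from the drawing.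

The step drawn here, read from left to right, is a Diels-Alder reaction.

Partner A is `[CH2:1]=[CH:8][C:6](=[CH2:7])C(F)(F)F`, which bears C1, C6, C7 and C8, and partner B is `[CH2:3]=[C:5](C)C(=O)C(F)(F)F`, which bears C3 and C5. Partner A carries the trifluoromethyl group on C6, and C1 and C7 are its methylene ends. Partner B has the methyl and trifluoroacetyl groups on C5, and C3 is its methylene end. Two bonds form, C1-C5 and C7-C3, and they close a six-membered ring. C8-C6 rises to a double bond. C1-C8 drops to a single bond, C6-C7 drops to a single bond and C5-C3 drops to a single bond.

The calculated transition state is endo, with the trifluoroacetyl carbonyl group s-cis to the C5-C3 double bond, and the reacting atoms in it form a ring of six atoms. This saddle point has C7-C3 at 2.03 Å at the transition state, and the forecast of 2.15 Å for C7-C3 is 0.12 Å longer than the calculated value and counts as a hit. For the other forming bond the optimised structure has C1-C5 at 2.77 Å; the forecast of 2.45 Å for C1-C5 is 0.32 Å shorter than the calculated value. For scale, the product has C7-C3 at 1.53 Å at the product end of the path and C1-C5 at 1.55 Å.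

Energies next. Unless the sentence names something else, read every energy as electronic energy at PBE0-D3(BJ)/def2-TZVP on geometries from B3LYP-D3(BJ)/def2-SVP in the gas phase and every barrier as measured from the separated molecules. The step as a whole comes with a reaction energy of -49.5 kcal/mol at PBE0-D3(BJ)/def2-TZVP//B3LYP-D3(BJ)/def2-SVP in the gas phase, in electronic energy, between the separate, relaxed molecules of the two sides. How does the climb split up? The 15.6 kcal/mol of electronic energy to distort partner A, the 11.6 kcal/mol of electronic energy to distort partner B and the electronic interaction energy of -20.6 kcal/mol between them add up to the barrier of 6.6 kcal/mol in electronic energy above the separated molecules at B3LYP-D3(BJ)/def2-SVP in the gas phase. The barrier to carry away from this step is a 9.7 kcal/mol barrier at PBE0-D3(BJ)/def2-TZVP//B3LYP-D3(BJ)/def2-SVP in the gas phase, in electronic energy, above the separated molecules. The blind forecast of 22.0 kcal/mol for the barrier in electronic energy above the separated molecules at PBE0-D3(BJ)/def2-TZVP//B3LYP-D3(BJ)/def2-SVP in the gas phase lies 12.3 kcal/mol over the calculated value.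

On the frontier orbitals, the gap from the HOMO of partner B to the LUMO of partner A at B3LYP-D3(BJ)/def2-SVP, 6.3 eV, is larger than the gap from the HOMO of partner A to the LUMO of partner B at B3LYP-D3(BJ)/def2-SVP, 4.7 eV. Bond orders are Wiberg bond orders in the IAO basis and charges are IAO charges, at B3LYP-D3(BJ)/def2-SVP. Across the pair, partner A has given up 0.10 e of charge at the transition state, and partner B has taken up 0.10 e of charge at the transition state.

How far have the bonds come at the saddle point? The bond order of C7-C3 at the transition state, 0.47, is larger than that of C1-C5, 0.15. C7-C3 has made 46% of its change in bond order at the transition state, and C1-C5 has made 16% of its change in bond order. The two forming bonds have made 31% of their change in bond order on average. The saddle point has a single imaginary frequency of 433i cm-1. Of the stretching of the two forming bonds in the imaginary mode, C7-C3 makes up 89%. The path runs in one stage. The blind forecast that the transition state would be central does not hold: the transition state is early.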